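`COC(=O)[C:7]1=[CH:4][C@@H:6]2[C@@](C)(Br)C[C@H:1]1[O:5][C:2]2=O`

Which bonds among C6, C2, C1 and O5 have to be made, and which broken, in `COC(=O)[C:7]1=[CH:4][C@@H:6]2[C@@](C)(Br)C[C@H:1]1[O:5][C:2]2=O>>COC(=O)[C:7]1=[CH:1]C[C@](C)(Br)[CH:6]=[CH:4]1.O=[C:2]=[O:5]`?

As drawn, from left to right, this step is a retro-Diels-Alder loss of carbon dioxide from the bicyclic adduct of a 2-pyrone and an alkene.

Two bonds break, C6-C2 and C1-O5, and the drawing shows no sigma bond made between atoms that start apart. C2, O5 and the carbonyl oxygen on C2 make up the carbon dioxide.

What is the reactant? It has a six-membered carbon ring holding C7, C4, C6, a carbon with a methyl group and a bromine atom, a methylene carbon and C1. The lactone bridge O5-C2 spans C1 and C6, the two bridgeheads, and C2 carries the carbonyl oxygen.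

What sits at the reacting atoms? C1 bears one hydrogen and is bonded to C7, O5 and the methylene carbon. C6 bears one hydrogen and is bonded to C4, C2 and the carbon with the methyl group and the bromine atom. C7 carries the methyl ester group, and C4 carries one hydrogen.

Which bonds change their drawn order? C4-C7 drops to a single bond. C6-C4 rises to a double bond, C7-C1 rises to a double bond, and O5-C2 rises to a double bond.

What is the carbon product? It is a cyclohexa-1,3-diene whose two double bonds are joined through C4-C7. C1 and C6, each a stereocentre as drawn in the reactant, are alkene carbons in this ring.

Every barrier is taken from the reactant at its lowest located minimum; all barriers rest on electronic energies from B3LYP-D3(BJ)/def2-SVP; no structure was relaxed in a solvent model: each such model acts on the gas-phase geometries as they are.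

For this step a barrier of 31.2 kcal/mol in a conductor-like polarizable continuum model of acetonitrile stands beside one of 31.4 kcal/mol in the SMD (solvation model based on density) continuum model of acetonitrile, a shift of +0.2 kcal/mol with the change of model.

Among the steps counted for the class, 400 in all, the barrier shifts by a median of +0.3 kcal/mol, in eight of ten steps by +0.1 kcal/mol to +0.4 kcal/mol; this step, itself counted, lies within that span.

Should a further step of the class come up, to get the barrier in the SMD model of acetonitrile, add 0.3 kcal/mol to the one in the conductor-like model of acetonitrile; the margin that goes with the estimate is 0.2 kcal/mol (so far does the span reach from its median); that margin is on the change of model alone; the margin of this class is larger than half of its median shift (0.2 kcal/mol against 0.3 kcal/mol): in eight of ten counted steps the barrier shifts the same way, by +0.1 kcal/mol at one end and +0.4 kcal/mol at the other.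

With this step's own numbers the rule reads 31.2 kcal/mol plus 0.3 kcal/mol, or 31.5 kcal/mol, and the calculation in the SMD model of acetonitrile has 31.4 kcal/mol, a distance of 0.1 kcal/mol, inside the margin; without the 0.3 kcal/mol of the rule the gap is 0.2 kcal/mol.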